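`CO[B:5](OC)[CH2:6][C:8]#[C:2]C.FC[CH:1]=[O:7]`

Notes to self on this step. On the left, boron B5 carries two methoxy groups and the methylene carbon C6. C6 is bonded to C8, C8 is triple-bonded to C2, and C2 bears a methyl group. The partner is a small aldehyde: its carbonyl carbon C1, double-bonded to oxygen O7, carries a fluoromethyl group. As drawn: `CO[B:5](OC)[CH2:6][C:8]#[C:2]C.FC[CH:1]=[O:7]>>CO[B:5](OC)[O:7][C@H:1](CF)[C:2](C)=[C:8]=[CH2:6]`.

Reading across the arrow, C2-C1 forms and B5-O7 forms, while C6-B5 breaks. O7-C1 drops to a single bond. C8-C6 rises to a double bond. C2-C8 is drawn triple on the left and double on the right. The two methoxy groups stay on B5, and the methyl group stays on C2. The step drawn here, read from left to right, is a propargylboration of an aldehyde, in which the far end of the triple bond takes the carbonyl carbon over a ring of six.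

The saddle point and the minima on both sides were optimised at B3LYP-D3(BJ)/def2-SVP, in the gas phase. The other two levels, M06-2X/6-311+G(d,p) and PBE0-D3(BJ)/def2-TZVP, are single points on those geometries. So, questions for later me: how high is the barrier at each level? How much energy separates the two ends of the path? And how far apart do the levels lie for this one saddle point?

The setting, unless another is named: electronic energy, B3LYP-D3(BJ)/def2-SVP, the gas phase, with a barrier measured from the complex of the two partners. The geometry's own level yields a barrier that comes to 10.5 kcal/mol in electronic energy above the complex of the two partners at B3LYP-D3(BJ)/def2-SVP in the gas phase. The first single point delivers a barrier that comes to 12.9 kcal/mol in electronic energy above the complex of the two partners at M06-2X/6-311+G(d,p)//B3LYP-D3(BJ)/def2-SVP in the gas phase. The second single point delivers a barrier that comes to 9.1 kcal/mol in electronic energy above the complex of the two partners at PBE0-D3(BJ)/def2-TZVP//B3LYP-D3(BJ)/def2-SVP in the gas phase.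

Now the two ends of the path. The geometry's own level yields a -38.1 kcal/mol reaction energy in electronic energy between the minima at the two ends of the path at B3LYP-D3(BJ)/def2-SVP in the gas phase. Next, the first single point has a -36.7 kcal/mol reaction energy in electronic energy between the minima at the two ends of the path at M06-2X/6-311+G(d,p)//B3LYP-D3(BJ)/def2-SVP in the gas phase. The second single point has a -38.6 kcal/mol reaction energy in electronic energy between the minima at the two ends of the path at PBE0-D3(BJ)/def2-TZVP//B3LYP-D3(BJ)/def2-SVP in the gas phase.

Back to the barrier, level by level, in the same order. Set against B3LYP-D3(BJ)/def2-SVP, M06-2X/6-311+G(d,p)//B3LYP-D3(BJ)/def2-SVP raises the barrier, counted from the complex of the two partners, by 2.4 kcal/mol; both barriers are in electronic energy in the gas phase. Set against B3LYP-D3(BJ)/def2-SVP, PBE0-D3(BJ)/def2-TZVP//B3LYP-D3(BJ)/def2-SVP lowers the barrier, counted from the complex of the two partners, by 1.4 kcal/mol; both barriers are in electronic energy in the gas phase.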